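Which bonds change when `CC(C)(C)[C:7]1=[CH:3][CH:6]=[CH:5][CH2:8][S:10](=O)(=O)[CH2:2]1>>CC(C)(C)[C:7](/[CH:3]=[CH:6]\[CH:5]=[CH2:8])=[CH2:2].O=[S:10]=O` is read from left to right, and how is the barrier of this step corrected?

Start with the bonds to be broken and made: C8-S10 and C2-S10 break, while C8-C5, C6-C3 and C7-C2 rise to double bonds.

The step drawn here, read from left to right, is a cheletropic loss of sulfur dioxide from a 2,7-dihydrothiepine 1,1-dioxide to a hexa-1,3,5-triene whose middle double bond is cis along the chain.

The reactant `CC(C)(C)[C:7]1=[CH:3][CH:6]=[CH:5][CH2:8][S:10](=O)(=O)[CH2:2]1` is a seven-membered ring of six carbons and S10. S10 carries two oxygens, and its two ring neighbours are the methylene carbons C8 and C2. C7 bears the tert-butyl group and is doubly bonded to C3, and C6 is doubly bonded to C5. C3, C6 and C5 each carry one hydrogen.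

Two products stand on the right. In the open chain `[CH2:8]=[CH:5]/[CH:6]=[CH:3]\[C:7](=[CH2:2])C(C)(C)C`, C5-C6 and C3-C7 drop to single bonds. C8 and C2 are now methylene ends, doubly bonded to C5 and C7 respectively, and C7 bears the tert-butyl group beside its new double bond. S10 now has no bond to carbon and stands with its two oxygens as `O=S=O`.

B3LYP-D3(BJ)/def2-SVP, gas phase, for energies, geometries and harmonic frequencies alike; in this class one molecule passes through the saddle point, and both barriers count from the reactant at its lowest located minimum. Vibrations keep half a quantum each even at absolute zero: the zero-point energy; its change on the way to the saddle point goes into the barrier. For this step the calculation gives 20.2 kcal/mol in electronic energy and 17.6 kcal/mol with zero-point energy: its correction is -2.6 kcal/mol. 109 of this class's steps give a median correction of -2.7 kcal/mol; their middle four fifths span -3.0 kcal/mol to -2.5 kcal/mol; the step told here lies inside that range. To estimate a further step of this class, take 2.7 kcal/mol off its electronic barrier and expect to be within 0.3 kcal/mol, as for at least four in five counted steps. 20.2 kcal/mol less 2.7 kcal/mol leaves 17.5 kcal/mol; computed: 17.6 kcal/mol; the gap, 0.1 kcal/mol, lies inside the margin. This step's electronic barrier is better taken from ωB97M-V/def2-TZVP, which on the same geometries gives 37.3 kcal/mol.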